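Start at the reactant end of the path, where every bond still stands as drawn in the starting material. That material is `CCOc1cc[c:9](-[c:1]2[n:7][o:3][c:8](=O)[o:5]2)cc1`, and the whole step, with the same labels, is `CCOc1cc[c:9](-[c:1]2[n:7][o:3][c:8](=O)[o:5]2)cc1>>CCOc1cc[c:9]([N:7]=[C:1]=[O:5])cc1.O=[C:8]=[O:3]`. The step drawn here, read from left to right, is a loss of carbon dioxide from a dioxazolone to an isocyanate (the Lossen type).

I read it the way I read any new substrate, beginning with the ring that has to come apart. It is a five-membered ring made of C1, N7, O3, C8 and O5. C1 is double-bonded to N7 and singly bonded to O5. N7 is tied to O3, O3 is tied to C8, and C8 closes the ring through O5. C8 also carries a carbonyl oxygen outside the ring, which has no label and stays double-bonded to C8 throughout.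

Now the groups around the reacting atoms. C1 carries the aryl group through C9, which is a carbon of a benzene ring. The two ring positions next to C9 bear hydrogen, and the ring carbon para to C9 bears an ethoxy group. N7, O3, O5 and C8 carry nothing beyond the atoms already named.

Next come the bonds that must change. One bond forms: C9-N7, the new bond that puts the aryl group on nitrogen. Three bonds break: C9-C1, N7-O3 and C8-O5. The aryl group thus moves from C1 to its neighbour N7, and the ring opens at two places.

That leaves two fragments. One holds N7, C1 and O5 and stays with the aryl group, giving `CCOc1cc[c:9]([N:7]=[C:1]=[O:5])cc1`, in which the chain runs from C9 through N7 and C1 to O5. In it, C1-O5 rises to a double bond. The other fragment holds O3, C8 and the carbonyl oxygen and comes off as `O=[C:8]=[O:3]`, in which O3-C8 rises to a double bond. The ethoxy group takes no part in any of this and ends up para to N7 in the isocyanate.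

So four bonds are forming or breaking along this path. How far have they come at its saddle point?

Counted from the minimum at the reactant end of the path, the energies are electronic, at B3LYP-D3(BJ)/def2-SVP in the gas phase; how far a bond has come is measured by the share made of its change in Wiberg bond order from end to end of the path. The barrier comes to 41.2 kcal/mol, the reaction energy to -43.6 kcal/mol. The saddle point in numbers: C9-N7 2.11 Å (bond order 0.21), C9-C1 1.52 Å (bond order 0.86), N7-O3 1.97 Å (bond order 0.33) and C8-O5 1.98 Å (bond order 0.28). There the four forming and breaking bonds have come 44% of their way on the mean; in its class, 65 steps computed alike, the median is 45% and eight of ten lie between 44% and 46%: this step lies at the lower edge of that span. These steps split at their median reaction energy, -46.0 kcal/mol: the more downhill half has its saddle points at a median of 45%, the other half at 46%: in this class the two halves do not part clearly; this step is of the less downhill half. Over 87 classes computed alike the classes' saddle points lie at a median of 27% in the most downhill third of the classes, by their median reaction energies (-107.9 kcal/mol to -31.5 kcal/mol), of 39% in the middle third and of 51% in the third at the uphill end (-9.5 kcal/mol to +39.7 kcal/mol); this step's class, at -46.0 kcal/mol, stands in the first third; for related steps textbooks know this direction, the more downhill the earlier the saddle point, as the Hammond postulate.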